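Student: In `C[CH:4]([CH:5]=O)/[C:7](N)=[CH:9]/O>>C[CH:4]1[CH:9](O)[C:7]1(N)[CH:5]=O`, what actually happens to the bonds on the way from the open chain to the cyclopropane, and how high is the climb?

Tutor: Start with the ring of four atoms in which everything takes place: C4, C5, C7 and C9. In the reactant `C[CH:4]([CH:5]=O)/[C:7](N)=[CH:9]/O`, C4 carries a methyl group and the aldehyde carbon C5, and it is also joined to C7. C7 bears the amino group and is drawn with a double bond to C9, which bears the hydroxyl group. In the product `C[CH:4]1[CH:9](O)[C:7]1(N)[CH:5]=O`, a ring of three carbon atoms has appeared, made of C4, C9 and C7, and the aldehyde group now stands on C7.

Read the changes off the two drawings. C4-C9 forms, and that closes the small ring. C7-C5 forms, which gives the aldehyde group its new place. C4-C5 breaks, which releases the aldehyde group from its old place. C7-C9 drops to a single bond. The aldehyde carbon thus moves from one carbon to its neighbour in the same step in which the ring closes.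

That leaves questions the drawings cannot answer. Where on the path does the transition state lie? Does the old bond to C5 give way along with the new bonds, or in some sequence? How high is the barrier?

Two conventions come in here. For the energies, barriers are counted from the minimum at the reactant end of the path; unless something else is named they are given in electronic energy, in the gas phase, at B3LYP-D3(BJ)/def2-SVP. For the bonding, the charges are IAO charges and the bond orders are of Wiberg's kind, in the IAO basis.

Now walk the path from the reactant end, and look at how C5 stands between its old partner C4 and its new partner C7, and at the gap between C4 and C9. The calculation finds that at 3% of the stretch of the path in which the bonds change the electronic energy at B3LYP-D3(BJ)/def2-SVP in the gas phase is 41.3 kcal/mol above the minimum at the reactant end of the path, with C4-C9 at 2.34 Å (bond order 0.07), C7-C5 at 2.04 Å (0.20), C4-C5 at 1.46 Å (1.03).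

Next, where is the top? In the computed path the transition state comes at 33% of the stretch of the path in which the bonds change. By the progress of the bonds, judged by how far the bond changes have come, the transition state is early. The climb to that point is a barrier in electronic energy above the minimum at the reactant end of the path at B3LYP-D3(BJ)/def2-SVP in the gas phase that comes to 62.7 kcal/mol. With the second method on the same geometries, the result is a barrier in electronic energy above the minimum at the reactant end of the path at ωB97M-V/def2-TZVP//B3LYP-D3(BJ)/def2-SVP in the gas phase that comes to 63.7 kcal/mol.

Then the question of sequence, taken for the aldehyde carbon and its two partners: along the path C4-C5 lags behind C7-C5. For the ring closure against the same old bond, along the path C4-C9 changes before C4-C5.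

What remains is the product end of the stretch. Look once again at the same three contacts, and at what is left between C4 and C5 in particular. There the optimised path shows that at 99% of the stretch of the path in which the bonds change the electronic energy at B3LYP-D3(BJ)/def2-SVP in the gas phase is 32.9 kcal/mol above the minimum at the reactant end of the path, with C4-C9 at 1.49 Å (bond order 0.99), C7-C5 at 1.46 Å (1.06), C4-C5 at 2.18 Å (0.25).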